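Which bonds are made and which are lost in the step `C[N+:4](=[CH2:9])[CH-:5]/[CH:3]=[C:2](/c1ccccc1)[CH3:8]>>C[N:4]([CH3:9])/[CH:5]=[CH:3]\[C:2](c1ccccc1)=[CH2:8]`? H8 sits on the methyl carbon C8, and C8 stands on C2, which also bears the phenyl group and is double bonded to C3. At the other end of the chain, C9 is a methylene carbon double bonded to N4, and N4 also bears a methyl group. As drawn, from left to right, this step is a [1,6] shift of hydrogen from a methyl group, cis to the dipole on the far carbon of the vinyl group, to the methylene end of a vinyl azomethine ylide, giving an N-methyl-1-aminodiene.

The reactant `[CH2:9]=[N+:4](C)[CH-:5]/[CH:3]=[C:2](\[CH3:8])c1ccccc1` carries two formal charges, positive on N4 and negative on C5, and the molecule as a whole is neutral. The six atoms between the two ends of the shift are C8, C2, C3, C5, N4 and C9. The product `[CH2:8]=[C:2](/[CH:3]=[CH:5]\[N:4](C)[CH3:9])c1ccccc1` carries no formal charge on any atom. H8-C9 forms and H8-C8 breaks, which turns C9 into a methyl carbon and C8 into a methylene end. N4-C9 drops to a single bond, and the positive charge on N4 is gone. C3-C5 rises to a double bond, and the negative charge on C5 is gone. C2-C3 drops to a single bond, and C8-C2 rises to a double bond. The diene of the product is the chain C5, C3, C2, C8, with N4 on its end carbon C5. As drawn, N4 and C2 stand cis across C3-C5.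

The two reaction energies told here are taken between the reactant and the product, each at its lowest located minimum, as the product side's energy less the reactant side's; the geometries, the harmonic frequencies and the energies all come from one level, B3LYP-D3(BJ)/def2-SVP in the gas phase; throughout this class one molecule becomes another. This step's reaction energy: -18.6 kcal/mol in electronic energy, -17.8 kcal/mol with zero-point energy; the correction is +0.8 kcal/mol. Every vibration keeps some energy even at absolute zero, its zero-point energy, and the correction is the change of that energy; no molecule is gained or lost here, so the correction reflects stiffer or softer vibrations, not more or fewer of them. Over all 17,607 computed steps in which one molecule becomes another, whatever their class, none larger than 26 non-hydrogen atoms, the median correction is 0.0 kcal/mol, four in five from -0.9 kcal/mol to +1.9 kcal/mol; so the rule by the count of molecules reads, for a step of no known class: its electronic reaction energy unchanged, with 1.9 kcal/mol as the margin. Among 127 counted steps of this class the median correction is +1.0 kcal/mol; +0.6 kcal/mol to +1.6 kcal/mol holds four in five; this step's own correction lies inside that range. The reaction energy with zero-point energy of a further step of this class is estimated as its electronic reaction energy plus 1.0 kcal/mol, the margin being 0.6 kcal/mol, that range's farthest reach from its median, which covers at least four in five of the counted steps; it is the correction's spread that the margin measures: how accurate the reaction energy is at this level is another matter; a class whose margin is over half of its median (0.6 kcal/mol on 1.0 kcal/mol) settles the correction's sign in four cases of five and leaves its size between +0.6 kcal/mol and +1.6 kcal/mol: the sign carries over, the amount does not. This step by the count of molecules: -18.6 kcal/mol unchanged, against -17.8 kcal/mol from the calculation, a gap of 0.8 kcal/mol, inside the count's margin of 1.9 kcal/mol. The class's rule, worked likewise: -18.6 kcal/mol plus 1.0 kcal/mol gives -17.6 kcal/mol, and that lies 0.2 kcal/mol from the computed -17.8 kcal/mol, inside the class's margin of 0.6 kcal/mol; of the two the class's rule lands nearer.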